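What lay open in this case was the pair of structures, the bonds that change, the level and the medium; what stayed hidden was every number of the calculation. The step as drawn is `C/[CH:5]=[N:3]\[NH:9][CH2:6]C>>C[CH2:5]/[N:3]=[NH+:9]/[CH-:6]C`. On the left, C5 carries a methyl group and a double bond to N3, N3 is bonded to N9, and N9 bears a hydrogen and the ethyl group through C6. H6 is one of the two hydrogens on C6. In the drawn product C5-H6 forms, C6-H6 breaks and C5-N3 drops to a single bond. The two nitrogens share a double bond there, N9 bears a positive formal charge and C6 a negative one.

The forecaster reasoned that nothing in these structures would make the shift easy. It reasoned that the methyl groups would not stabilize a carbanion at C6. The forecaster thought that the positive nitrogen beside C6 would polarize the site but would not offset the charge separation of the product. The forecaster assumed that H6 would not be acidic in the reactant and that a neutral imine carbon at C5 would offer no strong driving force. The forecaster concluded that the transition state would already carry charge separation close to that of the product and that the barrier would have to pay for it. The forecaster expected a late transition state resembling the charged product. At that point H6 should already stand close to C5, and the breaking bond to C6 should be the longer of the two. The forecaster pictured the cyclic arrangement of H6, C6, N9, N3 and C5 as a limit on both distances.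

The first question is the height of the climb, and for the energies that follow, barriers are counted from the minimum at the reactant end of the path; unless something else is named they are given in electronic energy, in the gas phase, at ωB97M-V/def2-TZVP//B3LYP-D3(BJ)/def2-SVP. The calculation gives the step a barrier in electronic energy above the minimum at the reactant end of the path at ωB97M-V/def2-TZVP//B3LYP-D3(BJ)/def2-SVP in the gas phase that comes to 80.5 kcal/mol. The blind forecast of 62.0 kcal/mol for the barrier in electronic energy above the minimum at the reactant end of the path at ωB97M-V/def2-TZVP//B3LYP-D3(BJ)/def2-SVP in the gas phase came out 18.5 kcal/mol too low. Next comes a reaction energy of 23.4 kcal/mol in electronic energy between the minima at the two ends of the path at ωB97M-V/def2-TZVP//B3LYP-D3(BJ)/def2-SVP in the gas phase. Along the path itself, the path runs in one stage.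

The distances are the next matter. The reference values for H6 are C6-H6 measuring 1.11 Å at the reactant end of the path and C5-H6 measuring 1.12 Å at the product end of the path. The optimised transition state has C5-H6 measuring 1.48 Å at the transition state. The forecast of 1.30 Å for C5-H6 came out 0.18 Å too short. The same structure has C6-H6 measuring 1.78 Å. The forecast of 1.45 Å for C6-H6 came out 0.33 Å too short.

For the rest of this discussion, charges are IAO charges and bond orders are Wiberg bond orders in the IAO basis, at B3LYP-D3(BJ)/def2-SVP. The charges begin with H6 with a charge of 0.11 e at the reactant end of the path and C6 with a charge of -0.11 e. The transition state then has H6 with a charge of -0.04 e at the transition state and C6 with a charge of -0.02 e. For the accepting carbon the comparison runs from C5 with a charge of -0.05 e at the reactant end of the path to C5 with a charge of -0.03 e at the transition state. The bonds to H6 appear as C5-H6 with a bond order of 0.52 and C6-H6 with a bond order of 0.36. Alongside them the calculation places C6-N9 with a bond order of 1.30 and C5-N3 with a bond order of 1.41. C5-H6 stands at 55% of its change in bond order, and C6-H6 stands at 62% of its change in bond order. Across that pair, the two forming and breaking bonds have made 58% of their change in bond order on average. On the look of the transition state, the blind forecast that the transition state would be late does not hold: the transition state is central.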